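In `CC(C)[C@@H:4](C(=O)N(C)C)[C:1](=O)[N:7]=[N+:8]=[N-:9]>>CC(C)[C@@H:4](C(=O)N(C)C)[N:7]=[C:1]=O.[N:8]#[N:9]`, the carbon C4 carries an isopropyl group, a dimethylamide group, one hydrogen and a bond to C1, the carbonyl carbon of an acyl azide whose nitrogen chain runs N7, N8, N9. The step drawn here, read from left to right, is a Curtius rearrangement. The left side holds this one molecule, drawn with a formal positive charge on N8 and a formal negative charge on N9. The right side holds two molecules. One is an isocyanate, in which N7 stands between C4 and C1, and C1 is double-bonded to both N7 and its oxygen. The other is dinitrogen, made of N8 and N9 joined by a triple bond and free of formal charge. The new bond on the product side is C4-N7. Two bonds are gone: C4-C1 breaks and N7-N8 breaks. C4 passes from C1 to N7, and C1-N7 rises to a double bond. C4 is a stereocentre, and the drawing gives N7 the position that C1 holds in the reactant. The energies are electronic, in the gas phase; each reaction energy is taken between the separate, relaxed molecules of the two sides; only the level of the energy changes: the geometries are those of B3LYP-D3(BJ)/def2-SVP. From B3LYP-D3(BJ)/def2-SVP to B3LYP-D3(BJ)/def2-TZVP this step's reaction energy goes from -45.6 kcal/mol to -50.6 kcal/mol, a shift of -5.0 kcal/mol. Over 224 counted steps of this class, shifts run from -5.4 kcal/mol to -4.5 kcal/mol in eight cases of ten, with a median of -4.8 kcal/mol; this step is among those counted and lies inside that span. Given a further step of the class, take 4.8 kcal/mol off its reaction energy at B3LYP-D3(BJ)/def2-SVP to estimate the one at B3LYP-D3(BJ)/def2-TZVP, usually to within 0.6 kcal/mol, as far as that span reaches from the median; the margin tells how well the one level can stand in for the other in this class, not how accurate either is. Worked on this step, -45.6 kcal/mol less 4.8 kcal/mol makes -50.4 kcal/mol, against -50.6 kcal/mol at B3LYP-D3(BJ)/def2-TZVP; the difference, 0.2 kcal/mol, is inside the margin.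

How often such an estimate holds was counted on some computed cases of the class; for further cases it may hold less often.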